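`CCC[C:8]#[N+:7][S-:9].CO[C:6](C)=[CH2:3]`

Let's begin with what stays the same in both reactions. The alkene `[CH2:3]=[C:6](C)OC` is the partner each time, and it offers C3, its methylene end, and C6, the carbon that carries the methyl and methoxy groups. The other molecule offers a chain of three atoms, C8, N7 and S9, with a positive charge drawn on N7 and a negative one on S9. What has to happen? C8-C3 forms, S9-C6 forms, and C3-C6 drops to a single bond. C8-N7 is drawn triple in the reactant and double in the product. Write out the propyl case and you have `CCC[C:8]#[N+:7][S-:9].CO[C:6](C)=[CH2:3]>>CCC[C:8]1=[N:7][S:9][C@@:6](C)(OC)[CH2:3]1`. You can count a five-membered ring in that product.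

So what differs? Only the group on C8: propyl in `CCC[C:8]#[N+:7][S-:9]`, (methoxycarbonyl)methyl in `COC(=O)C[C:8]#[N+:7][S-:9]`. The change sits directly on C8, an atom that gains a bond, and S9 stands at the other end of the chain. That leaves you with three questions. What happens to the barrier? What happens at each of the two new bonds? Where does the step end?

Energies are given in electronic energy at ωB97M-V/def2-TZVP//B3LYP-D3(BJ)/def2-SVP in the gas phase, unless something else is named, and a barrier is counted from the separated molecules. Now, the barrier. From the (methoxycarbonyl)methyl member to the propyl member the barrier in electronic energy above the separated molecules at ωB97M-V/def2-TZVP//B3LYP-D3(BJ)/def2-SVP in the gas phase goes up by 2.9 kcal/mol, from 8.8 kcal/mol to 11.7 kcal/mol.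

Next, look at each transition state. The optimised structures have 2.17 Å for C8-C3 and 3.16 Å for S9-C6 at the transition state of the (methoxycarbonyl)methyl member, and then 2.16 Å for C8-C3 and 3.06 Å for S9-C6 at the transition state of the propyl member. How far has each bond come? For that you need a convention: the bond orders are of Wiberg's kind, in the IAO basis, at B3LYP-D3(BJ)/def2-SVP. Start with C8-C3, the bond at the carbon that carries the group, and keep S9-C6 beside it: the two members are about the same in the C8-C3 distance, the share of its change in bond order that C8-C3 has made and the share of its change in bond order that S9-C6 has made, all at the transition state. In the calculation, the transition state is early in both members. Within the (methoxycarbonyl)methyl member, which of the two new bonds has come further? At the transition state of the (methoxycarbonyl)methyl member, C8-C3 is further along than S9-C6.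

And where does the step end? The reaction energy in electronic energy between the separate, relaxed molecules of the two sides at ωB97M-V/def2-TZVP//B3LYP-D3(BJ)/def2-SVP in the gas phase for the propyl member, -46.1 kcal/mol, is higher than that for the (methoxycarbonyl)methyl member, -51.9 kcal/mol.

Now back to the other end of the chain, at S9-C6: S9-C6 at the transition state of the (methoxycarbonyl)methyl member, 3.16 Å, is longer than that bond at the transition state of the propyl member, 3.06 Å. Does the S9-C6 distance at the transition state go along with the barrier here?

In this pair the lower barrier in electronic energy above the separated molecules at ωB97M-V/def2-TZVP//B3LYP-D3(BJ)/def2-SVP in the gas phase goes with the longer S9-C6 distance at the transition state.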